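Which bonds have to be made and broken in `[CH:4]#[N+:5][O-:3].C/[CH:8]=[N:6]/c1ccccc1>>C[C@@H:8]1[O:3][N:5]=[CH:4][N:6]1c1ccccc1`? Two bonds form, C4-N6 and O3-C8, and no bond of the drawing breaks outright.

As drawn, from left to right, this step is a 1,3-dipolar cycloaddition of a nitrile oxide to an imine.

What does the one molecule bring? The nitrile oxide `[CH:4]#[N+:5][O-:3]` is a chain of three heavy atoms: C4, N5 and O3. C4 bears one hydrogen beside its triple bond to N5. N5 carries the formal positive charge, and O3, at the other end of the chain, carries the formal negative charge.

What does the other molecule bring? The imine `C/[CH:8]=[N:6]/c1ccccc1` has its double bond between C8 and N6. C8 bears a methyl group and one hydrogen. N6 bears a phenyl group, and the drawing places the phenyl and methyl groups trans across the double bond.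

Which atom meets which? The two ends of the chain bind the two ends of the imine double bond. C4 binds N6, the nitrogen of the imine, and O3 binds C8, its carbon.

What becomes of the multiple bonds already present? C4-N5 drops to a double bond. N6-C8 drops to a single bond. The methyl group and the phenyl group take no part in any bond change.

What is new in the product `C[C@@H:8]1[O:3][N:5]=[CH:4][N:6]1c1ccccc1`? It holds every atom of both molecules, and no atom leaves. A ring of five atoms has closed, and the drawing has no formal charges left. C8 is now a drawn stereocentre, bound to O3 and N6 beside its methyl group and hydrogen. N6 is now a ring nitrogen with three single bonds.

Counted from the separated molecules; in this class two molecules meet at the saddle point; all at B3LYP-D3(BJ)/def2-SVP, geometries and harmonic frequencies too, as ideal gases at 298.15 K and 1 atm each.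

A Gibbs free energy of activation adds to the electronic barrier the changes in zero-point energy, thermal enthalpy and, times minus the temperature, entropy.

8.0 kcal/mol in electronic energy, 20.6 kcal/mol in free energy: a correction of +12.6 kcal/mol.

The entropy term alone comes to +12.1 kcal/mol: at the saddle point two molecules move as one unit, and free motion has turned into vibration.

Over 57 counted reactions of the class: a median of +13.4 kcal/mol, +11.7 kcal/mol to +14.5 kcal/mol for four in five; here it lies inside that range.

Among these reactions a correction of +13.4 kcal/mol brought the electronic barrier to the one in free energy, within a margin of 1.7 kcal/mol, in at least four cases in five.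

For this reaction the sum is 21.4 kcal/mol, the computed barrier 20.6 kcal/mol: a gap of 0.8 kcal/mol, inside the margin.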